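Look first at the groups around the reacting atoms in `Fc1ccccc1[C:9]1=[CH:5][C@@H:8]2O[C@H:6]1[CH:3]=[CH:4]2>>Fc1ccccc1-[c:9]1[cH:5][cH:8]o[cH:6]1.[CH:4]#[CH:3]`. The fluorophenyl group sits on C9, with its fluorine on the ring carbon next to the one bonded to C9. C9 is double-bonded to C5 and single-bonded to the bridgehead C6. The other bridgehead, C8, is bonded to C5. Each bridgehead carries one hydrogen and the bridging oxygen. C3 and C4 form the second alkene, and each carries only a hydrogen.

As drawn, from left to right, this step is a retro-Diels-Alder loss of an alkyne from a 7-oxanorbornadiene to a furan.

C6-C3 and C8-C4 break. C8-C5 and C9-C6 rise to double bonds, C3-C4 rises to a triple bond, and C5-C9 drops to a single bond. C9, C5, C8, C6 and the oxygen stay behind as the furan `Fc1ccccc1-c1ccoc1`, while C3 and C4 leave as `C#C`.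

The forecaster argued that stretching two bonds at once should hold the reactant back. The forecaster reasoned that the bridging oxygen should ease that climb compared with an all-carbon skeleton. The forecaster expected the gain from forming the furan and opening the bicyclic skeleton to offset the cost of making acetylene. It judged that the products should end up below the reactant in electronic energy.

To put numbers on the climb, note that barriers are counted from the reactant at its lowest located minimum; unless something else is named they are given in electronic energy, in the gas phase, at ωB97M-V/def2-TZVP//B3LYP-D3(BJ)/def2-SVP. The calculation finds a barrier of 41.5 kcal/mol in electronic energy above the reactant at its lowest located minimum at ωB97M-V/def2-TZVP//B3LYP-D3(BJ)/def2-SVP in the gas phase. The blind forecast of 32.0 kcal/mol for the barrier in electronic energy above the reactant at its lowest located minimum at ωB97M-V/def2-TZVP//B3LYP-D3(BJ)/def2-SVP in the gas phase was 9.5 kcal/mol too low.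

That figure is the bare electronic energy, so the corrections come next. Zero-point energy is the vibrational energy that a molecule holds even in its lowest state. With that term included, the step shows a barrier of 38.2 kcal/mol in electronic energy with zero-point energy above the reactant at its lowest located minimum at ωB97M-V/def2-TZVP//B3LYP-D3(BJ)/def2-SVP in the gas phase. Enthalpy comes next, with a barrier of 38.8 kcal/mol in enthalpy above the reactant at its lowest located minimum at ωB97M-V/def2-TZVP//B3LYP-D3(BJ)/def2-SVP in the gas phase. The free-energy figure is a barrier of 37.8 kcal/mol in free energy (harmonic, 1 atm) above the reactant at its lowest located minimum at ωB97M-V/def2-TZVP//B3LYP-D3(BJ)/def2-SVP in the gas phase. Changing the standard state gives a barrier of 37.8 kcal/mol in free energy (harmonic, 1 M) above the reactant at its lowest located minimum at ωB97M-V/def2-TZVP//B3LYP-D3(BJ)/def2-SVP in the gas phase. Handling the low modes differently gives a barrier of 37.8 kcal/mol in free energy (low modes after Grimme, 1 atm) above the reactant at its lowest located minimum at ωB97M-V/def2-TZVP//B3LYP-D3(BJ)/def2-SVP in the gas phase. Applying both changes leaves a barrier of 37.8 kcal/mol in free energy (low modes after Grimme, 1 M) above the reactant at its lowest located minimum at ωB97M-V/def2-TZVP//B3LYP-D3(BJ)/def2-SVP in the gas phase.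

Now swap the method and leave the structures alone: with the saddle point and the minima on both sides kept as optimised at B3LYP-D3(BJ)/def2-SVP, the barrier in electronic energy above the reactant at its lowest located minimum in the gas phase comes to 36.6 kcal/mol at B3LYP-D3(BJ)/def2-SVP, 40.5 kcal/mol at M06-2X/6-31G(d), 42.2 kcal/mol at PBE0-D3(BJ)/def2-SVP, 41.5 kcal/mol at PBE0-D3(BJ)/def2-TZVP and 41.5 kcal/mol at ωB97M-V/def2-TZVP. Taking the methods one at a time, going from B3LYP-D3(BJ)/def2-SVP to M06-2X/6-31G(d)//B3LYP-D3(BJ)/def2-SVP, in electronic energy in the gas phase, raises the barrier, counted from the reactant at its lowest located minimum, by 3.9 kcal/mol. Next, going from B3LYP-D3(BJ)/def2-SVP to PBE0-D3(BJ)/def2-SVP//B3LYP-D3(BJ)/def2-SVP, in electronic energy in the gas phase, raises the barrier, counted from the reactant at its lowest located minimum, by 5.6 kcal/mol. The last comparison is this one: going from B3LYP-D3(BJ)/def2-SVP to PBE0-D3(BJ)/def2-TZVP//B3LYP-D3(BJ)/def2-SVP, in electronic energy in the gas phase, raises the barrier, counted from the reactant at its lowest located minimum, by 4.9 kcal/mol.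

Now for where the step leads. The path ends with a 13.9 kcal/mol reaction energy in electronic energy between the minima at the two ends of the path at ωB97M-V/def2-TZVP//B3LYP-D3(BJ)/def2-SVP in the gas phase. The geometry's own method gives an 11.1 kcal/mol reaction energy in electronic energy between the minima at the two ends of the path at B3LYP-D3(BJ)/def2-SVP in the gas phase. The separated products show a 16.1 kcal/mol reaction energy in electronic energy between the separate, relaxed molecules of the two sides at ωB97M-V/def2-TZVP//B3LYP-D3(BJ)/def2-SVP in the gas phase. The blind forecast of -6.0 kcal/mol for the reaction energy in electronic energy between the separate, relaxed molecules of the two sides at ωB97M-V/def2-TZVP//B3LYP-D3(BJ)/def2-SVP in the gas phase was 22.1 kcal/mol too low.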